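Two bonds have to be dealt with in `CO[B:9](OC)[C@H:5]1[CH:2]=[CH:7][C:4](C(F)F)=[CH:6]1>>CO[B:9](OC)[C@@H:2]1[CH:5]=[CH:6][C:4](C(F)F)=[CH:7]1`: B9-C2 forms and B9-C5 breaks. As drawn, from left to right, this step is a [1,5]-sigmatropic shift of a boryl group around a cyclopentadiene ring. The two sides of this step are mirror images of one molecule, which a drawing without stereo marks does not show: the step is degenerate.

The structures show what else has to happen. The carbon ring of the reactant has five members and carries a dimethoxyboryl group and a difluoromethyl group. Read around the ring, the atoms run C5, C2, C7, C4, C6 and back to C5. B9 holds two methoxy groups and one carbon, C5, and both methoxy groups stay on boron on each side of the arrow. C5 is the one saturated ring atom: it bears a hydrogen and the boron, and its ring neighbours are C2 and C6. The double bonds of the reactant are C2-C7 and C4-C6, and C7-C4 is the single bond between them. C5-C6 is a single bond as well. The difluoromethyl group stands on C4, which therefore bears no hydrogen, while C2, C5, C6 and C7 each bear one hydrogen on both sides of the arrow. On the other side, B9 stands on C2, the saturated ring atom there, and the difluoromethyl group is still on C4. C5-C6 and C7-C4 rise to double bonds, while C2-C7 and C4-C6 drop to single bonds. Boron thus has to travel between two neighbouring ring carbons, and the double bonds of the ring have to shift with it.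

Two conventions apply from here on. Bond orders are Wiberg bond orders in the IAO basis and charges are IAO charges. Read every energy as electronic energy at B3LYP-D3(BJ)/def2-SVP in the gas phase unless the sentence names something else, and every barrier as measured from the minimum at the reactant end of the path.

What are the lengths of B9-C2 and B9-C5 on the way up the path? 26% into the stretch of the path in which the bonds change, the electronic energy at B3LYP-D3(BJ)/def2-SVP in the gas phase stands at 6.8 kcal/mol above the minimum at the reactant end of the path; B9-C2 is 2.15 Å long (bond order 0.15), B9-C5 is 1.64 Å long (0.79).

How high is the summit of the path between C5 and C2? For this shift the calculation gives a barrier of 14.2 kcal/mol at B3LYP-D3(BJ)/def2-SVP in the gas phase, in electronic energy, above the minimum at the reactant end of the path. Beside it stands a barrier of 14.8 kcal/mol at ωB97M-V/def2-TZVP//B3LYP-D3(BJ)/def2-SVP in the gas phase, in electronic energy, above the minimum at the reactant end of the path.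

Where does the transition state lie? The transition state is reached at 51% of the stretch of the path in which the bonds change. Judged by how far the bond changes have come at the transition state, 51% on average (under 40% early, over 60% late), the transition state is central; the per cent of the stretch says where it lies on the way, which is another measure. The path has a single stage.

Beyond the transition state, the atoms to look at are again B9, C2 and C5. 74% into the stretch of the path in which the bonds change, the electronic energy at B3LYP-D3(BJ)/def2-SVP in the gas phase stands at 7.3 kcal/mol above the minimum at the reactant end of the path; B9-C2 is 1.64 Å long (bond order 0.78), B9-C5 is 2.15 Å long (0.15). The path goes on beyond the point at 74% of that stretch: the energy there is still 7.0 kcal/mol above the minimum at the product end of the path. The calculation finds a 0.3 kcal/mol reaction energy at B3LYP-D3(BJ)/def2-SVP in the gas phase, in electronic energy, between the minima at the two ends of the path.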